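Let us start with what we have on the board: `[CH:4]#[N+:2][CH2-:8].COC(OC)[C:1]#[CH:7]>>COC(OC)[C:1]1=[CH:7][CH:4]=[N:2][CH2:8]1`. On one side stands `[CH:4]#[N+:2][CH2-:8]`, a chain of three heavy atoms, C4, N2 and C8, with a carbon at each end. On the other side stands `[CH:7]#[C:1]C(OC)OC`, whose triple bond joins C7 to C1. Two bonds form, C4-C7 and C8-C1. The product, `COC(OC)C1=CC=NC1`, has a five-membered ring.

Now we look at what sits on the reacting atoms. C7 carries a hydrogen. C1 carries the dimethoxymethyl group, directly on an atom that gains a bond, the new C8-C1. Next we write the second member beneath the first, with `[CH:7]#[C:1]c1cccc(OC)c1` as its partner. The one change stands on C1, which now bears a carbon of a benzene ring in place of the carbon with two methoxy groups. The methoxy group of the 3-methoxyphenyl group stands on that ring, at its meta position. Everything else on the board stays as drawn.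

That leaves us with some open questions. How high is each barrier? Does C8-C1, at the changed carbon, respond to the swap? What about C4-C7, at the other end of the triple bond? What charge sits on C1? Where does each reaction end?

For the energies, the level is ωB97M-V/def2-TZVP//B3LYP-D3(BJ)/def2-SVP in the gas phase and the energies are given in electronic energy, unless something else is named; a barrier is counted from the separated molecules. In the calculation, going from the dimethoxymethyl member to the 3-methoxyphenyl member raises the barrier in electronic energy above the separated molecules at ωB97M-V/def2-TZVP//B3LYP-D3(BJ)/def2-SVP in the gas phase by 2.5 kcal/mol, from 6.3 kcal/mol to 8.8 kcal/mol.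

Let us turn to the two transition states. Charges are IAO charges and bond orders are Wiberg bond orders in the IAO basis, at B3LYP-D3(BJ)/def2-SVP. Where on the path do they stand? The transition state is early in both members. The group sits on C1. We take C8-C1 now and set it beside C4-C7 in the dimethoxymethyl member. C4-C7 and C8-C1 are about equally far along at the transition state of the dimethoxymethyl member. And how do the two members compare, bond by bond? The two members are about the same in the share of its change in bond order that C4-C7 has made, the share of its change in bond order that C8-C1 has made, the charge on C8 and the charge on C7, all at the transition state.

We come back to the carbon that carries the group. At C1, the charge on C1 at the transition state of the 3-methoxyphenyl member, -0.07 e, is more positive than that at the transition state of the dimethoxymethyl member, -0.10 e. For the carbon that meets C7, the calculation has a charge of -0.13 e on C4 at the transition state of the dimethoxymethyl member, beside a charge of -0.11 e on C4 at the transition state of the 3-methoxyphenyl member.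

Where does each step end? The reaction energy in electronic energy between the separate, relaxed molecules of the two sides at ωB97M-V/def2-TZVP//B3LYP-D3(BJ)/def2-SVP in the gas phase for the dimethoxymethyl member, -98.6 kcal/mol, is lower than that for the 3-methoxyphenyl member, -95.9 kcal/mol.

To close the board, the barrier in electronic energy above the separated molecules at B3LYP-D3(BJ)/def2-SVP in the gas phase for the 3-methoxyphenyl member, 6.1 kcal/mol, is higher than that for the dimethoxymethyl member, 3.5 kcal/mol.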